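What does the drawing itself show, before any energy enters? The reaction as drawn is `COC(=O)[C:5]1=[CH:1][C@:9](C)([C:8](C)=O)[CH:7]=[CH:3]1>>COC(=O)[C:5]1=[CH:3][CH:7]=[C:9](C)[C@H:1]1[C:8](C)=O`. On the left stands a ring of five carbon atoms. C9 carries a methyl group and an acetyl group, whose carbonyl carbon is C8. The neighbouring ring atom C1 bears one hydrogen and is double-bonded to C5, and C5 carries the ester group. On the right the acetyl group stands on C1, and the methyl group stays on C9. So C8-C9 breaks and the new bond C8-C1 forms. Around the ring, C1-C5 drops to a single bond and C3-C7 drops to a single bond, while C5-C3 rises to a double bond and C9-C7 rises to a double bond. As drawn, from left to right, this step is a [1,5]-sigmatropic shift of an acyl group around a cyclopentadiene ring.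

What has to be known next? Two things: how high the saddle point between these structures lies, and how far that number differs from one level to another. Is one barrier worth quoting until the second question has an answer? The saddle point and the minima on both sides were optimised at B3LYP-D3(BJ)/def2-SVP, and each other level is a single point on those geometries. What follows is electronic energy at B3LYP-D3(BJ)/def2-SVP in the gas phase, with each barrier counted from the reactant at its lowest located minimum, wherever nothing else is named.

How large is each shift, then? Take the first single point. In electronic energy in the gas phase, the change from B3LYP-D3(BJ)/def2-SVP to B3LYP/6-31G(d)//B3LYP-D3(BJ)/def2-SVP moves the barrier, counted from the reactant at its lowest located minimum, by 0.1 kcal/mol: the two values count as about the same. The second single point faces the same test. In electronic energy in the gas phase, the change from B3LYP-D3(BJ)/def2-SVP to PBE0-D3(BJ)/def2-TZVP//B3LYP-D3(BJ)/def2-SVP lowers the barrier, counted from the reactant at its lowest located minimum, by 1.2 kcal/mol. Two single points remain, sharing one functional across two basis sets. Here is the third. In electronic energy in the gas phase, the change from B3LYP-D3(BJ)/def2-SVP to ωB97X-D/def2-SVP//B3LYP-D3(BJ)/def2-SVP raises the barrier, counted from the reactant at its lowest located minimum, by 2.3 kcal/mol. And the fourth? In electronic energy in the gas phase, the change from B3LYP-D3(BJ)/def2-SVP to ωB97X-D/6-311+G(d,p)//B3LYP-D3(BJ)/def2-SVP raises the barrier, counted from the reactant at its lowest located minimum, by 2.6 kcal/mol.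

A shift names a difference and leaves the barrier itself open. What are the values, in the same order? The reference calculation finds a barrier that comes to 16.8 kcal/mol above the reactant at its lowest located minimum, in electronic energy at B3LYP-D3(BJ)/def2-SVP in the gas phase. The first single point brings a barrier that comes to 16.9 kcal/mol above the reactant at its lowest located minimum, in electronic energy at B3LYP/6-31G(d)//B3LYP-D3(BJ)/def2-SVP in the gas phase. The second yields a barrier that comes to 15.6 kcal/mol above the reactant at its lowest located minimum, in electronic energy at PBE0-D3(BJ)/def2-TZVP//B3LYP-D3(BJ)/def2-SVP in the gas phase. The third comes out as a barrier that comes to 19.1 kcal/mol above the reactant at its lowest located minimum, in electronic energy at ωB97X-D/def2-SVP//B3LYP-D3(BJ)/def2-SVP in the gas phase. The fourth gives a barrier that comes to 19.4 kcal/mol above the reactant at its lowest located minimum, in electronic energy at ωB97X-D/6-311+G(d,p)//B3LYP-D3(BJ)/def2-SVP in the gas phase.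

What of the product, the minimum on the other side of the saddle point? The reference structures carry a -6.9 kcal/mol reaction energy between the reactant and the product, each at its lowest located minimum, in electronic energy at B3LYP-D3(BJ)/def2-SVP in the gas phase. Next comes a -6.7 kcal/mol reaction energy between the reactant and the product, each at its lowest located minimum, in electronic energy at B3LYP/6-31G(d)//B3LYP-D3(BJ)/def2-SVP in the gas phase. The second single point has a -6.5 kcal/mol reaction energy between the reactant and the product, each at its lowest located minimum, in electronic energy at PBE0-D3(BJ)/def2-TZVP//B3LYP-D3(BJ)/def2-SVP in the gas phase. The third shows a -6.2 kcal/mol reaction energy between the reactant and the product, each at its lowest located minimum, in electronic energy at ωB97X-D/def2-SVP//B3LYP-D3(BJ)/def2-SVP in the gas phase. The fourth closes the series with a -5.6 kcal/mol reaction energy between the reactant and the product, each at its lowest located minimum, in electronic energy at ωB97X-D/6-311+G(d,p)//B3LYP-D3(BJ)/def2-SVP in the gas phase.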